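The question is which bonds change in the step `[H]/N=C1/[N:6]([CH:3]=[O:5])[CH2:7]1>>[H]/N=C1/[N:6]=[CH:3][O:5][CH2:7]1`, and how the barrier of this step stands among the steps of its class. A carbon-oxygen bond forms, a carbon-nitrogen bond breaks, a carbon-nitrogen single bond becomes a double bond and a carbon-oxygen double bond becomes a single bond: this step and the other members of its class, steps that start from one molecule, taken from two public data sets and computed anew, share this pattern of bonds. In the steps of one class the same bonds change and the same ones share an atom; the members have at most 10 non-hydrogen atoms. In the reactant, N6 stands in a three-membered ring with C7 and with a ring carbon that carries an exocyclic imine, whose nitrogen bears one hydrogen. C7 is the methylene group of that ring. N6 also bears a formyl group outside the ring, in which C3 carries one hydrogen and a double bond to O5. No formal charge is drawn on any atom. Four bonds change between these atoms. C7-N6 breaks, and the three-membered ring opens. C7-O5 forms. C3-N6 rises to a double bond, and C3-O5 drops to a single bond. At the saddle point the reacting atoms C3, N6, C7 and O5 form a ring of four atoms. The product holds a five-membered ring, closed through the new C7-O5 bond: O5 now bridges C3 and C7, and N6 bears a double bond to C3 and a single bond to the imine-bearing carbon. Barriers from the minimum at the reactant end of the path, in electronic energy, in the gas phase, on geometries optimised at B3LYP-D3(BJ)/def2-SVP. From B3LYP/def2-SVP to B3LYP-D3(BJ)/def2-SVP this step's barrier goes from 39.3 kcal/mol to 38.4 kcal/mol: by -0.9 kcal/mol. In its class, 122 steps computed alike, the same change comes to +0.3 kcal/mol in the median and to between -0.5 kcal/mol and +1.0 kcal/mol in eight of ten: this step lies under the lower end of that span. The class's median move is small, +0.3 kcal/mol, so it is the allowance that counts; what carries over to a next step computed alike is the barrier at B3LYP/def2-SVP plus the class's median, with an allowance of 0.8 kcal/mol, as an estimate of the barrier at B3LYP-D3(BJ)/def2-SVP: the sum lay that near in eight of ten or more of the steps counted. This step's own barriers, 39.3 kcal/mol at B3LYP/def2-SVP and 38.4 kcal/mol at B3LYP-D3(BJ)/def2-SVP, differ by 0.9 kcal/mol; adding the median gives 39.6 kcal/mol and leaves 1.2 kcal/mol: outside the allowance; on this step the median added makes the miss larger, not smaller. This step belongs to the 122 steps counted.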